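Two drawings go up on the whiteboard, `[C-:7](=[NH2+:12])[CH2:6][NH2:4].C=[CH:8][NH2:1]>>[C:7]([NH2:1])([NH2:12])=[CH2:6].C=[CH:8][NH2:4]` and `[H]/[N:13]=[C:3](/C(N)=O)[CH:14](N)[OH:9]>>NC(=O)[C:3]1([OH:9])[NH:13][CH:14]1N`. We call them the first reaction and the second reaction, in the order of the drawings, and we start with the first.

Two molecules go into it. One is `[C-:7](=[NH2+:12])[CH2:6][NH2:4]`, a chain of four heavy atoms. Its carbon C7 is drawn with a negative formal charge and a double bond to N12, a nitrogen with two hydrogens and a positive formal charge. On its other side C7 holds the methylene carbon C6, and C6 carries the amino nitrogen N4. The partner is `C=[CH:8][NH2:1]`, an ethene with an amino group. The nitrogen N1 is bonded to the alkene carbon C8, and the unlabelled methylene end of the double bond takes no part.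

Now we read the right-hand side. C7-N1 forms and N4-C8 forms; N1-C8 breaks and C6-N4 breaks. We count two bonds that form and two that break. C8 gives up one amino nitrogen and takes on another, and what leaves is `C=[CH:8][NH2:4]`, again an aminoethene, now with N4 where N1 was. The other product is `[C:7]([NH2:1])([NH2:12])=[CH2:6]`: C7 bears two amino groups, N1 and N12, and the formal charges of the start are gone. C7-N12 drops to a single bond, and C7-C6 rises to a double bond, which leaves C6 as the terminal methylene of an alkene. Every hydrogen stays on the atom that held it. At the saddle point five of the six labelled atoms form a ring, C7, N1, C8, N4 and C6, and N12 stands outside it. Two separate molecules go in, and one ring-shaped arrangement stands at the saddle point.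

All barriers here stand at ωB97M-V/def2-TZVP on geometries from B3LYP-D3(BJ)/def2-SVP in the gas phase; the first reaction's barriers are counted from the separated molecules, the second's from the minimum at the reactant end of the path. A frequency calculation at B3LYP-D3(BJ)/def2-SVP gives the zero-point and thermal terms; the temperature is 298.15 K. From electronic energy to free energy, the first reaction's barrier in kcal/mol reads 54.7 (electronic energy), 57.1 (zero-point energy added), 55.7 (enthalpy), 70.1 (free energy, harmonic, 1 atm), 68.3 (free energy, low modes after Grimme, 1 M).

We turn to the second reaction, where one molecule goes in, `[H]/[N:13]=[C:3](/C(N)=O)[CH:14](N)[OH:9]`. Its centre is the imine carbon C3, double-bonded to N13, which bears one hydrogen. C3 also holds a primary amide group and the carbon C14. C14 carries one hydrogen, an amino group and the hydroxyl oxygen O9. In the product `NC(=O)[C:3]1([OH:9])[NH:13][CH:14]1N` C14-N13 forms, and a three-membered ring of C3, N13 and C14 is there at the end. C3-O9 forms and C14-O9 breaks: the hydroxyl group moves over from C14 to its neighbour C3, with its hydrogen still on O9. C3-N13 drops to a single bond, and N13 keeps its hydrogen. We count two bonds that form and one that breaks. The amide group on C3 and the amino group on C14 are unchanged. At the saddle point the reacting atoms C3, N13, C14 and O9 form a ring of four atoms. One molecule goes in and one comes out.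

From electronic energy to free energy, the second reaction's barrier in kcal/mol reads 51.4 (electronic energy), 48.5 (zero-point energy added), 48.4 (enthalpy), 49.0 (free energy, harmonic, 1 atm), 48.9 (free energy, low modes after Grimme, 1 M). From 1 atm to 1 M: the first reaction's free-energy barrier, in which two molecules become one saddle point, falls by 1.9 kcal/mol at 298.15 K (RT ln 24.46); the second reaction's, in which one species goes in, stays as it is. Apart from the standard state, the last step moves the first reaction's barrier by +0.1 and the second's by -0.1 kcal/mol: the low modes' treatment after Grimme.

Now we set the two drawings side by side. Both reactions start with a carbon-nitrogen double bond that is drawn single at the end. Both move a group with a heteroatom from one carbon to another. In the first reaction these are amino groups: N4 goes from C6 to C8, and N1 from C8 to C7. In the second reaction it is the hydroxyl group, O9 from C14 to C3. In both, two new bonds are drawn, and in both the changing bonds run through a ring at the saddle point. They differ in several things. The first reaction has formal charges in one partner and no oxygen anywhere; the second has an amide and a hydroxyl group and no formal charge. The ring at the saddle point has five atoms in the first reaction and four in the second. The first reaction ends with two open chains, the second with a three-membered ring. Two bonds break in the first reaction, one in the second.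

Counting what goes in and looking at the hydrogens, two molecules go into the first reaction, one into the second reaction; in neither is a hydrogen among the atoms whose bonds form or break. With the amino exchange set beside the ring closure in the calculation, in electronic energy the first reaction's barrier is the higher by 3.3 kcal/mol, in free energy (low modes after Grimme, 1 M) by 19.4 kcal/mol: the gap has grown by 16.1 kcal/mol. For two molecules merged into one structure at the saddle point, and one molecule still one structure at its own, from enthalpy to free energy (harmonic, 1 atm) the first reaction's barrier shifts by +14.4 and the second reaction's by +0.6 kcal/mol; 13.8 kcal/mol lies between the two steps, and the higher one is the first reaction's. In the amino exchange C7-N1 forms and N4-C8 forms, and two molecules are one structure at the saddle point. The first reaction: translation +10.6, rotation +5.5, vibrations -1.7 kcal/mol: together the step of +14.4 kcal/mol from enthalpy to free energy (harmonic, 1 atm). The hydroxy imine is one molecule at the start and still one structure at its saddle point, where C14-N13 forms. The second reaction: translation 0.0, rotation 0.0, vibrations +0.6 kcal/mol: together the step of +0.6 kcal/mol from enthalpy to free energy (harmonic, 1 atm). Side by side, translation and rotation, the motion of whole molecules, move the first reaction's barrier by +16.1 and the second reaction's by 0.0 kcal/mol: in the first reaction the vibrations give back a part of what the lost motion costs. Computed for our pair, the step from enthalpy to free energy is the higher for the reaction from two molecules, as in 100 of 100 pairs of this kind. Where two molecules must meet, the saddle point has less freedom of motion than the separate molecules; the entropy lost, times the temperature, adds to the free-energy barrier. Taking the amino exchange and the ring closure in turn, the largest single step in size is the step from enthalpy to free energy (harmonic, 1 atm) in the first reaction, +14.4 kcal/mol, and the step from electronic energy to electronic energy with zero-point energy in the second, -2.9 kcal/mol.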